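Which bonds change in this step, and how high is its barrier? Start with the drawing, `C=[C:7]([CH:1]=[C:9](O)O)[CH2:5][CH3:6]>>[CH2:6]=[CH2:5].C=[C:7]=[CH:1][CH:9](O)O`: C9 bears two hydroxyl groups and is doubly bonded to C1, while C7, next to C1, bears a methylene end and the ethyl chain of C5 and C6. The class of this step gathers steps that start from one molecule, drawn from two public data sets and recomputed at one level, in each of which, as here, a carbon-hydrogen bond forms, a carbon-carbon bond breaks, a carbon-hydrogen bond breaks, two carbon-carbon single bonds become double bonds and a carbon-carbon double bond becomes a single bond. The sorting looks at the changing bonds and at which of them share an atom, at nothing beyond in the molecule; the members hold up to 10 non-hydrogen atoms.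

The reactant is one open molecule of six carbon atoms and two oxygen atoms. C1 carries one hydrogen and links C9 to C7. C5 is a methylene group joined to C7, and C6 is the methyl group at the end of the chain, with H6 as one of its three hydrogens. At the saddle point the reacting atoms form a ring of six atoms: C9, C1, C7, C5, C6 and H6. The C6-H6 bond breaks and C9-H6 forms, so H6 passes from C6 to C9. C5-C7 breaks, and that separates C5 and C6 from the rest of the molecule. C5-C6 rises to a double bond. C7-C1 also rises to a double bond, and C9-C1 drops to a single bond. What is new is the pair of products: ethene, `[CH2:6]=[CH2:5]`, built from C5 and C6, and `C=[C:7]=[CH:1][CH:9](O)O`, in which C7 bears two double bonds and C9 bears the former H6 beside its hydroxyl groups.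

Both barriers count from the minimum at the reactant end of the path, at B3LYP-D3(BJ)/def2-SVP, with geometries and harmonic frequencies of that level, as an ideal gas at 298.15 K and 1 atm; in this class one molecule passes through the saddle point. A free energy of activation holds more than the electronic barrier: the changes in zero-point energy and thermal enthalpy, and the entropy change times minus the temperature. In electronic energy the barrier is 73.2 kcal/mol, in free energy 69.6 kcal/mol: this step's correction comes to -3.6 kcal/mol. Counted over 41 of the class's steps, the correction has a median of -3.9 kcal/mol; the middle four fifths reach from -5.4 kcal/mol to -2.7 kcal/mol; the step told here lies inside that range. For a further step of the class: its electronic barrier less 3.9 kcal/mol, margin 1.5 kcal/mol: enough in at least four of five counted steps. Tried on this step: 73.2 kcal/mol with 3.9 kcal/mol taken off comes to 69.3 kcal/mol; the calculation gives 69.6 kcal/mol: 0.3 kcal/mol off, inside the margin.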